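On seeing `[CH2:3]=[CH:8][CH2:9][S:1][C:4](=[CH2:2])SC` next to `[CH2:9]=[CH:8][CH2:3][CH2:2][C:4](=[S:1])SC`, the forecaster thought of an allyl group that should migrate from sulfur to carbon through a ring of six reacting atoms. Let us put that ring on the board with its labels: S1, C4, C2, C3, C8, C9. What the drawings demand is plain enough. C2-C3 forms, S1-C9 breaks, C4-S1 rises to a double bond, C9-C8 rises to a double bond, C2-C4 drops to a single bond and C8-C3 drops to a single bond. The methylthio group stays on C4 throughout.

Now the reasoning toward the barrier. The forecaster reasoned that the methylthio group on C4 would act as a donor and would steady the positive character that might develop as the sulfur-carbon bond gives way. It reasoned that the product's thiocarbonyl group would be well stabilised, so the step should release energy and the barrier should lie somewhat below that of the unsubstituted parent. The forecaster argued that sulfur would let go of carbon readily. For the geometry, the forecaster pictured the breaking bond as stretched but short of full cleavage, and it expected the forming bond to be still long. The forecaster judged that making and breaking would be comparably advanced and that the energy release would be moderate, so the saddle point should lie midway along the path.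

We turn to the computed structure, which is a chair, and we begin with the geometry. For the new carbon-carbon contact the optimised saddle point has C2-C3 measuring 2.19 Å at the transition state, against C2-C3 measuring 1.55 Å at the product end of the path. The blind forecast of 2.35 Å for C2-C3 at the transition state was 0.16 Å too long. Next we ask about the sulfur-carbon bond that goes: the path starts with S1-C9 measuring 1.85 Å at the reactant end of the path and reaches S1-C9 measuring 2.27 Å at the transition state. On this second distance, the forecast of 2.45 Å for S1-C9 was 0.18 Å too long.

How far have the bonds come in terms of bond order? A word on definitions: bond orders are Wiberg bond orders in the IAO basis and charges are IAO charges, at B3LYP-D3(BJ)/def2-SVP. In these terms the saddle point shows a bond order of 0.38 for C2-C3 at the transition state and a bond order of 0.51 for S1-C9. Expressed as progress, C2-C3 stands at 39% of its change in bond order, and S1-C9 stands at 46% of its change in bond order. For the pair, the two forming and breaking bonds have made 43% of their change in bond order on average. Around the rest of the ring we find a bond order of 1.31 for C4-S1 and a bond order of 1.39 for C9-C8, then a bond order of 1.49 for C2-C4 and a bond order of 1.50 for C8-C3. As to where the saddle point lies, the blind forecast that the transition state would be central holds: the transition state is central. We also note that the path has a single stage.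

That leaves the energies, and here we need a convention: the level is ωB97M-V/def2-TZVP//B3LYP-D3(BJ)/def2-SVP in the gas phase and the energies are given in electronic energy, unless something else is named; a barrier is counted from the minimum at the reactant end of the path. From end to end the calculation finds a reaction energy in electronic energy between the minima at the two ends of the path at ωB97M-V/def2-TZVP//B3LYP-D3(BJ)/def2-SVP in the gas phase that comes to -11.4 kcal/mol. How high is the climb? Across the functionals we tried, on the geometries optimised at B3LYP-D3(BJ)/def2-SVP, the saddle point's and those of the minima on both sides, the barrier in electronic energy above the minimum at the reactant end of the path in the gas phase comes to 16.2 kcal/mol at B3LYP-D3(BJ)/def2-SVP, 19.7 kcal/mol at M06-2X/6-311+G(d,p), 20.5 kcal/mol at M06-2X/def2-TZVP, 18.0 kcal/mol at PBE0-D3(BJ)/def2-TZVP and 22.7 kcal/mol at ωB97M-V/def2-TZVP. Regarding the height, the blind forecast of 25.0 kcal/mol for the barrier in electronic energy above the minimum at the reactant end of the path at ωB97M-V/def2-TZVP//B3LYP-D3(BJ)/def2-SVP in the gas phase was 2.3 kcal/mol too high.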